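`[H]/[N:9]=[C:4]1/[CH:3]2[C:2]1(N)[CH:7]2C`

Let us start with the bonds. Two bonds have to go: C2-C4 breaks, and C3-C7 breaks. No new bond is made between atoms that were apart. Here is the whole change with its labels: `[H]/[N:9]=[C:4]1/[CH:3]2[C:2]1(N)[CH:7]2C>>C/[CH:7]=[C:2](/N)[CH:3]=[C:4]=[NH:9]`.

Look at the reactant, `[H]/[N:9]=[C:4]1/[CH:3]2[C:2]1(N)[CH:7]2C`, and trace its rings with me. C2 and C3 are joined to each other, and both are joined to C4, so you have one ring of three atoms. Both are also joined to C7, so you have a second ring of three atoms, and the two rings share the C2-C3 bond. C4 carries the imine nitrogen N9 outside the ring, C2 carries the amino group, and C7 carries the methyl group.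

Now look at the product, `C/[CH:7]=[C:2](/N)[CH:3]=[C:4]=[NH:9]`. Are there any rings left? None: it is an open chain that runs from C7 through C2, C3 and C4 to N9. In the drawing, C2-C7 rises to a double bond, and C3-C4 rises to a double bond as well. Each of the two small rings has been opened at one side, and the four carbon atoms C2, C3, C4 and C7 are the reacting ring of four.

What is open, then? Do the two breaking bonds go at once or one after the other? Where along the way does the transition state lie? And how high is the barrier?

To follow the bonds you need a measure of them: bond orders are Wiberg bond orders in the IAO basis. For the energies you need a convention too: barriers are counted from the minimum at the reactant end of the path; unless something else is named they are given in electronic energy, in the gas phase, at B3LYP-D3(BJ)/def2-SVP.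

Begin at the reactant end and keep your eye on the two ring bonds that are to break. 2% into the stretch of the path in which the bonds change, the electronic energy at B3LYP-D3(BJ)/def2-SVP in the gas phase stands at 5.8 kcal/mol above the minimum at the reactant end of the path; C2-C4 is 1.47 Å long (bond order 0.96), C3-C7 is 1.57 Å long (0.92).

Where does the top of the path come? The calculation gives a plain statement: the transition state lies at 48% of the stretch of the path in which the bonds change. How do the two bonds stand there? According to the calculation, at the transition state, C3-C7 is further along than C2-C4.

How high is that top? The calculation gives a 38.9 kcal/mol barrier in electronic energy above the minimum at the reactant end of the path at B3LYP-D3(BJ)/def2-SVP in the gas phase. With the energy taken at the second level on the same geometry, it gives a 42.9 kcal/mol barrier in electronic energy above the minimum at the reactant end of the path at ωB97M-V/def2-TZVP//B3LYP-D3(BJ)/def2-SVP in the gas phase.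

Now go on past the top, toward the open chain, and look again at the same two distances and at the energy. 73% into the stretch of the path in which the bonds change, the electronic energy at B3LYP-D3(BJ)/def2-SVP in the gas phase stands at 24.5 kcal/mol above the minimum at the reactant end of the path; C2-C4 is 1.85 Å long (bond order 0.33), C3-C7 is 2.37 Å long (0.13).

That leaves the question of sequence. What does the whole path say about it? The calculation finds that along the path C3-C7 changes before C2-C4.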